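What has to be made here, and what has to be broken? The step as drawn is `COC(=O)[CH:9]=[N+:8]=[N-:7].C[CH:5]=[S:2]>>COC(=O)[C@H:9]1[N:8]=[N:7][C@H:5](C)[S:2]1`. Two bonds form, C9-S2 and N7-C5. Each new bond joins one end of the diazo unit to one end of the thiocarbonyl group: C9 takes S2, and N7 takes C5. In the same step S2-C5 drops to a single bond, and C9-N8 drops to a single bond. Walking round the product `COC(=O)[C@H:9]1[N:8]=[N:7][C@H:5](C)[S:2]1`, C9, N8, N7, C5 and S2 close a ring of five atoms, with the ester group on C9 and the methyl group on C5. The step drawn here, read from left to right, is a 1,3-dipolar cycloaddition of a diazo compound to a thiocarbonyl group.

Before any height can be trusted, one thing has to be known: on which structures does it rest? The saddle point and the minima on both sides were optimised at B3LYP-D3(BJ)/def2-SVP, and at that saddle point the reacting atoms form a ring of five atoms. Every other level below is a single point on those same structures.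

Two questions stay open. How high does the saddle point stand above the starting molecules? And how far does that height depend on the level at which the energy is taken? Barriers are counted from the separated molecules; unless something else is named they are given in electronic energy, in the gas phase, at B3LYP-D3(BJ)/def2-SVP. The calculation puts this step at a barrier in electronic energy above the separated molecules at B3LYP-D3(BJ)/def2-SVP in the gas phase that comes to 4.7 kcal/mol. And what of the two ends of the step? The step carries a -24.6 kcal/mol reaction energy in electronic energy between the separate, relaxed molecules of the two sides at B3LYP-D3(BJ)/def2-SVP in the gas phase.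

Now the second question, one level at a time. Take a single point where both the functional and the basis set differ from those of the geometry's own level. There the structures give a barrier in electronic energy above the separated molecules at PBE0-D3(BJ)/def2-TZVP//B3LYP-D3(BJ)/def2-SVP in the gas phase that comes to 5.5 kcal/mol, with a -30.4 kcal/mol reaction energy in electronic energy between the separate, relaxed molecules of the two sides at PBE0-D3(BJ)/def2-TZVP//B3LYP-D3(BJ)/def2-SVP in the gas phase. How far does that barrier stand from the starting figure? In electronic energy in the gas phase, the change from B3LYP-D3(BJ)/def2-SVP to PBE0-D3(BJ)/def2-TZVP//B3LYP-D3(BJ)/def2-SVP moves the barrier, counted from the separated molecules, by 0.8 kcal/mol, which counts as about the same.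

The next two single points share one functional and differ in basis set. The one that keeps the basis set of the geometry's own level brings a barrier in electronic energy above the separated molecules at ωB97X-D/def2-SVP//B3LYP-D3(BJ)/def2-SVP in the gas phase that comes to 8.5 kcal/mol, with a -29.0 kcal/mol reaction energy in electronic energy between the separate, relaxed molecules of the two sides at ωB97X-D/def2-SVP//B3LYP-D3(BJ)/def2-SVP in the gas phase. What is its shift? In electronic energy in the gas phase, the change from B3LYP-D3(BJ)/def2-SVP to ωB97X-D/def2-SVP//B3LYP-D3(BJ)/def2-SVP raises the barrier, counted from the separated molecules, by 3.8 kcal/mol. Last stands the remaining basis set, which brings a barrier in electronic energy above the separated molecules at ωB97X-D/6-311+G(d,p)//B3LYP-D3(BJ)/def2-SVP in the gas phase that comes to 9.6 kcal/mol, with a -28.3 kcal/mol reaction energy in electronic energy between the separate, relaxed molecules of the two sides at ωB97X-D/6-311+G(d,p)//B3LYP-D3(BJ)/def2-SVP in the gas phase. What distance separates that barrier from the starting figure? In electronic energy in the gas phase, the change from B3LYP-D3(BJ)/def2-SVP to ωB97X-D/6-311+G(d,p)//B3LYP-D3(BJ)/def2-SVP raises the barrier, counted from the separated molecules, by 4.9 kcal/mol.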